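The phenyl member: `c1ccc([C:1]#[N+:7][S-:5])cc1.C[C:2]#[C:4]CO>>C[c:2]1[s:5][n:7][c:1](-c2ccccc2)[c:4]1CO`. The 2-fluorophenyl member: `Fc1ccccc1[C:1]#[N+:7][S-:5].C[C:2]#[C:4]CO>>C[c:2]1[s:5][n:7][c:1](-c2ccccc2F)[c:4]1CO`.

Taken from left to right as drawn, each of the two reactions is a 1,3-dipolar cycloaddition of a nitrile sulfide to an alkyne.

Both the phenyl member and the 2-fluorophenyl member take the same alkyne on the left-hand side: a triple bond joins C2 and C4, C2 carries a methyl group and C4 a hydroxymethyl group. Beside the alkyne stands a nitrile sulfide, an open chain of C1, N7 and S5, with a triple bond C1-N7, a positive formal charge on N7 and a negative formal charge on S5. The right-hand side of each member is a single neutral molecule built on a five-membered ring of one sulfur, one nitrogen and three carbon atoms. C1-C4 and S5-C2 are the new bonds, present on the right-hand side and absent on the left; they close the ring, which runs S5, N7, C1, C4, C2 and back to S5. The triple bonds C1-N7 and C4-C2 are gone: each of these atom pairs stays joined, as a bond of the ring. The one group that is changed is the group on C1, phenyl in the phenyl member and 2-fluorophenyl in the 2-fluorophenyl member. On both sides of each reaction it sits directly on C1, an atom whose bonds change. The 2-fluorophenyl group has a fluorine atom where the phenyl group has a hydrogen atom, on the ring carbon next to the carbon bonded to C1, three bonds from C1.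

The same structures, optimised at B3LYP-D3(BJ)/def2-SVP, are used for both kinds of energy, and the harmonic frequencies come from that level; what is compared throughout is the reaction energy at B3LYP-D3(BJ)/def2-SVP in the gas phase; either member's reaction energy is a difference between the separate, relaxed molecules of the two sides: right-hand side less left-hand side; which member has the lower, that is the more negative, reaction energy is said only for differences above 1.0 kcal/mol; the zero-point-corrected energy of a molecule is its electronic energy together with what its harmonic vibrations hold at absolute zero.

Taken in electronic energy, the reaction energy is -78.5 kcal/mol in the phenyl member's case and -80.4 kcal/mol in the 2-fluorophenyl member's: the 2-fluorophenyl member is lower in reaction energy by 1.9 kcal/mol.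

For the reaction energy in the zero-point-corrected energy the calculation returns -74.3 kcal/mol for the phenyl member and -76.1 kcal/mol for the 2-fluorophenyl member: a difference of 1.8 kcal/mol, and the 2-fluorophenyl member lies lower.

The 2-fluorophenyl member's reaction energy less the phenyl member's equals the energy of an exchange on paper, in which the 2-fluorophenyl member's reaction runs forwards and the phenyl member's backwards.

The phenyl member's reaction energy shifts by +4.2 kcal/mol between electronic energy and the zero-point-corrected energy; the 2-fluorophenyl member's shifts by +4.3 kcal/mol; with its sign, the difference is -1.9 kcal/mol before and -1.8 kcal/mol after the change, 0.1 kcal/mol apart.

For 434 counted pairs from 325 reactions of the class, this change of the kind of energy shifts a reaction energy by 4.1 kcal/mol and the difference within a pair by 0.1 kcal/mol, median sizes; in eight pairs out of ten the difference changes by at most 0.3 kcal/mol; a lower member is named in electronic energy in 229 pairs; in the zero-point-corrected energy that member stays lower in 218, gives way in none, and the call is too close in 11; this pair is one of the pairs counted for the class.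

On a further pair from this class, take the difference as it stands in electronic energy and use that value in the zero-point-corrected energy: eight pairs out of ten stay within 0.3 kcal/mol; in 218 of the 229 ranked pairs the lower member stays the same; for a single reaction energy the median shift is 4.1 kcal/mol: at least twice a difference's 0.1 kcal/mol; what is measured is the change of the kind of energy, not the error of the harmonic treatment.

For this pair the rule is off by 0.1 kcal/mol, a miss within the 0.3 kcal/mol that covers eight pairs in ten; the 2-fluorophenyl member stays the lower member, in electronic energy and in the zero-point-corrected energy.

How often such an estimate holds was counted on some computed cases of the class; for further cases it may hold less often.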